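Two bonds must break in `O=[C:9]1[CH2:4][C@@:8](c2cc(F)cc(F)c2)(C(F)(F)F)[O:5]1>>O=[C:9]=[CH2:4].Fc1cc(F)cc([C:8](C(F)(F)F)=[O:5])c1`: C4-C8 and O5-C9. None forms between atoms that were apart. I read the ring off the drawing: it is four-membered, with C9, C4, C8 and O5 in turn. C8 carries the trifluoromethyl group and a difluorophenyl ring. C9 carries the oxygen outside the ring. I count the atoms at the reacting centre: C4, C8, C9 and O5. Breaking C4-C8 and O5-C9 cuts the ring across and leaves two molecules. C4-C9 rises to a double bond. That pair of atoms ends up in `C=C=O`. C8-O5 rises to a double bond as well. That pair ends up in `O=C(c1cc(F)cc(F)c1)C(F)(F)F`. So I have both fragments, and I commit to this reading of the step.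

The step drawn here, read from left to right, is a [2+2] cycloreversion of a beta-lactone to a ketene and a carbonyl compound.

Now the energy. How high is the saddle point of this step? How far does that number differ from level to level? And what lies between the two sides? I fix the geometries first. The saddle point and the minima on both sides were optimised at B3LYP-D3(BJ)/def2-SVP. Every other level is a single point on those geometries. Energies are given in electronic energy at B3LYP-D3(BJ)/def2-SVP in the gas phase, unless something else is named, and a barrier is counted from the reactant at its lowest located minimum.

My starting number is a barrier of 53.1 kcal/mol in electronic energy above the reactant at its lowest located minimum at B3LYP-D3(BJ)/def2-SVP in the gas phase. Next comes a barrier of 50.1 kcal/mol in electronic energy above the reactant at its lowest located minimum at B3LYP-D3(BJ)/def2-TZVP//B3LYP-D3(BJ)/def2-SVP in the gas phase. Beside these I write a barrier of 57.6 kcal/mol in electronic energy above the reactant at its lowest located minimum at ωB97M-V/def2-TZVP//B3LYP-D3(BJ)/def2-SVP in the gas phase. The third single point leaves me with a barrier of 62.1 kcal/mol in electronic energy above the reactant at its lowest located minimum at ωB97X-D/def2-SVP//B3LYP-D3(BJ)/def2-SVP in the gas phase.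

Now the two sides of the step, in the same order of levels. I begin with a 31.3 kcal/mol reaction energy in electronic energy between the separate, relaxed molecules of the two sides at B3LYP-D3(BJ)/def2-SVP in the gas phase. Next comes a 24.5 kcal/mol reaction energy in electronic energy between the separate, relaxed molecules of the two sides at B3LYP-D3(BJ)/def2-TZVP//B3LYP-D3(BJ)/def2-SVP in the gas phase. I put down a 32.7 kcal/mol reaction energy in electronic energy between the separate, relaxed molecules of the two sides at ωB97M-V/def2-TZVP//B3LYP-D3(BJ)/def2-SVP in the gas phase. The list closes with a 37.5 kcal/mol reaction energy in electronic energy between the separate, relaxed molecules of the two sides at ωB97X-D/def2-SVP//B3LYP-D3(BJ)/def2-SVP in the gas phase.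

That leaves the shifts of the barrier against the geometry's own level, for this one saddle point and nothing more. I take them one at a time. Going from B3LYP-D3(BJ)/def2-SVP to B3LYP-D3(BJ)/def2-TZVP//B3LYP-D3(BJ)/def2-SVP, in electronic energy in the gas phase, lowers the barrier, counted from the reactant at its lowest located minimum, by 3.0 kcal/mol. For the second single point, going from B3LYP-D3(BJ)/def2-SVP to ωB97M-V/def2-TZVP//B3LYP-D3(BJ)/def2-SVP, in electronic energy in the gas phase, raises the barrier, counted from the reactant at its lowest located minimum, by 4.5 kcal/mol. And for the third, going from B3LYP-D3(BJ)/def2-SVP to ωB97X-D/def2-SVP//B3LYP-D3(BJ)/def2-SVP, in electronic energy in the gas phase, raises the barrier, counted from the reactant at its lowest located minimum, by 9.0 kcal/mol.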